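`O=C(C(F)(F)F)[C:6](C(=O)C(F)(F)F)=[S+:5][O-:1].c1coc([C:3]#[CH:2])n1`

C6 carries two trifluoroacetyl groups and is doubly bonded to S5, and S5 in turn carries O1; S5 bears the formal positive charge and O1 the formal negative one. In the second molecule a carbon-carbon triple bond joins C2, which bears a hydrogen, to C3, which bears a five-membered ring containing one oxygen and one nitrogen atom. The step as drawn is `O=C(C(F)(F)F)[C:6](C(=O)C(F)(F)F)=[S+:5][O-:1].c1coc([C:3]#[CH:2])n1>>O=C(C(F)(F)F)[C:6]1(C(=O)C(F)(F)F)[S:5][O:1][C:3](c2ncco2)=[CH:2]1`. As drawn, from left to right, this step is a 1,3-dipolar cycloaddition of a sulfine (a thiocarbonyl oxide) to an alkyne. Two bonds form, C6-C2 and O1-C3. In the same step C6-S5 drops to a single bond, and C2-C3 goes from a triple to a double bond. At the transition state the reacting atoms form a ring of five atoms. How high does this saddle point lie? From which starting point is that height counted, and how much does the number depend on the level of theory?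

The setting, unless another is named: electronic energy, ωB97M-V/def2-TZVP//B3LYP-D3(BJ)/def2-SVP, the gas phase, with a barrier measured from the separated molecules. The calculation arrives at a 23.2 kcal/mol barrier at ωB97M-V/def2-TZVP//B3LYP-D3(BJ)/def2-SVP in the gas phase, in electronic energy, above the separated molecules. The two partners also form a complex, the minimum at the reactant end of the path. Taken from there, the saddle point carries a 29.5 kcal/mol barrier at ωB97M-V/def2-TZVP//B3LYP-D3(BJ)/def2-SVP in the gas phase, in electronic energy, above the complex of the two partners. How far apart do the two zeros lie at the level of the geometries? Counted from the complex of the two partners the barrier in electronic energy at B3LYP-D3(BJ)/def2-SVP in the gas phase is 12.0 kcal/mol higher than counted from the separated molecules. The depth of the complex is no sharp number here: in a double-zeta basis close partners borrow each other's basis functions, and that lowers both the complex and the transition state by a few kcal/mol against the separated molecules.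

What do other levels give on identical structures? Side by side, the barrier in electronic energy above the separated molecules in the gas phase, always with the saddle point and the minima on both sides as optimised at B3LYP-D3(BJ)/def2-SVP, comes to 10.5 kcal/mol at B3LYP-D3(BJ)/def2-SVP, 16.9 kcal/mol at M06-2X/6-311+G(d,p), 13.8 kcal/mol at M06-2X/6-31G(d), 9.8 kcal/mol at PBE0-D3(BJ)/def2-SVP and 23.2 kcal/mol at ωB97M-V/def2-TZVP. Three of these values can be set against the level of the geometries. With B3LYP-D3(BJ)/def2-SVP as the reference, M06-2X/6-31G(d)//B3LYP-D3(BJ)/def2-SVP gives a barrier, counted from the separated molecules, that is 3.3 kcal/mol higher, in electronic energy in the gas phase, and with B3LYP-D3(BJ)/def2-SVP as the reference, M06-2X/6-311+G(d,p)//B3LYP-D3(BJ)/def2-SVP gives a barrier, counted from the separated molecules, that is 6.4 kcal/mol higher, in electronic energy in the gas phase. One further comparison remains. With B3LYP-D3(BJ)/def2-SVP as the reference, PBE0-D3(BJ)/def2-SVP//B3LYP-D3(BJ)/def2-SVP moves the barrier, counted from the separated molecules, by no more than 0.7 kcal/mol, in electronic energy in the gas phase: the two values count as about the same.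

Where does the step lead? The drawn product holds a five-membered ring of two carbons bonded to each other through a double bond, a third carbon, a sulfur and an oxygen. The ring closure comes with a -51.5 kcal/mol reaction energy at ωB97M-V/def2-TZVP//B3LYP-D3(BJ)/def2-SVP in the gas phase, in electronic energy, between the minima at the two ends of the path. The calculation also yields a -55.6 kcal/mol reaction energy at B3LYP-D3(BJ)/def2-SVP in the gas phase, in electronic energy, between the minima at the two ends of the path.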